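Begin at the reactant end of the path, before any bond has started to change. You have the whole reaction in front of you, with labels on the atoms that take part: `CO[CH:7]=[C:3]=O.BrC=[C:5]=[O:2]>>CO[C@H:7]1[C:3](=O)[O:2]/[C:5]1=C\Br`. The step drawn here, read from left to right, is a [2+2] cycloaddition of two ketenes to a 4-alkylidene beta-lactone (the diketene type).

What are the two molecules? On the left stands `CO[CH:7]=[C:3]=O`, a ketene with a methoxy group. Its carbon C7 carries that methoxy group and one hydrogen. C7 is double-bonded to C3, the middle carbon of this ketene, and C3 in turn has a double bond to its own oxygen. Beside it stands `BrC=[C:5]=[O:2]`, a ketene with a bromine. Its middle carbon is C5, double-bonded on one side to O2 and on the other to an unlabelled carbon, which carries the bromine and one hydrogen. You can now say what sits at the reacting atoms: the methoxy oxygen stands directly on C7, and the bromine stands one carbon away from C5.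

Now look at the right-hand side, `CO[C@H:7]1[C:3](=O)[O:2]/[C:5]1=C\Br`. What has been built? The product contains a four-membered ring. Walk round it and you meet C7, C3, O2 and C5, and then you are back at C7.

Which bonds are new? Two bonds form. The new bond C7-C5 joins the methoxy-bearing carbon of one ketene to the middle carbon of the other. The new bond C3-O2 joins the middle carbon of the methoxy ketene to the oxygen of the bromo ketene.

Does any bond break outright? None does. Two double bonds change instead. C7-C3 drops to a single bond, and C7 ends up with the methoxy group, its hydrogen and two ring bonds. C5-O2 drops to a single bond, and O2 ends up as the ring oxygen, bonded to both C3 and C5. At C3 the oxygen outside the ring remains as a carbonyl oxygen, and at C5 the double bond to the bromine-bearing carbon remains, now outside the ring.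

Energies are electronic, at B3LYP-D3(BJ)/def2-SVP in the gas phase, counted from the complex of the two partners; how far a bond has come means the share made of its change in Wiberg bond order between the path's two ends. The barrier comes to 13.0 kcal/mol, the reaction energy to -35.5 kcal/mol. At the saddle point C7-C5 measures 1.93 Å (bond order 0.41) and C3-O2 measures 2.46 Å (bond order 0.11). The 251 steps of its class, computed alike, have a median of 33% for how far the two forming bonds have come at the saddle point, and eight of ten lie between 26% and 44%; here it is 27% on the mean: this step lies at the lower edge of that span, within a point of its end. Halved at the median of their reaction energies, -30.8 kcal/mol, these steps show a median of 28% at the saddle points of the more downhill half and of 39% in the other half: in this class the bonds have come less far at the saddle points of the more downhill steps; this step is of the more downhill half. Its class beside two others computed alike, in the order of their median reaction energies; each gives that median and the median of how far the bonds have come at the saddle points: a 1,3-dipolar cycloaddition of a nitrone to an alkyne, 223 steps: -43.3 kcal/mol, 31%; this step's class, 251 steps: -30.8 kcal/mol, 33%; a Chugaev elimination, 42 steps: +2.6 kcal/mol, 45%. Over the steps of this step's class the bond in C7-C5's place is the further along at the saddle point in 97 of every 100, the one in C3-O2's place in 0; in 3 the two are level or no call can be made; in this step C7-C5 is the further along. On a next step of this step's class allow for 11 points to either side of the class's median: eight of ten or more of its steps lie within that; less far the more downhill that next step is.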